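The forecaster pictured the ethyl carbon moving from the ester oxygen to the nitrogen while carbon dioxide is set free. What can be read off the drawing before any such thought? The reactant is `C[CH2:5][O:1][C:2](=O)[N:9](N)N`. In it C5 is bonded to O1, O1 to C2, and C2 to N9, which bears two amino groups. The products are `C[CH2:5][N:9](N)N` and `O=[C:2]=[O:1]`. So C5-N9 forms, C5-O1 breaks and N9-C2 breaks. C5, O1, C2 and N9 follow one another in a chain, so the reacting atoms have to close up into a ring of four atoms at the saddle point.

From that ring the forecaster reasoned toward a costly step. It reasoned that the angles in so small a ring would lie away from the straight line that a substitution at a saturated carbon would want. The new bond to nitrogen, it thought, could not be well developed while the bond to oxygen is stretched. Both of these contacts were expected to be long at the saddle point. Against this cost the forecaster argued that the two amino groups should make N9 a good nucleophile toward the migrating carbon. It also thought that they would weaken the link from N9 to the carbonyl carbon. The forecaster judged that both effects would bring the barrier down, but that they could not take away the price of the four-membered arrangement. On where the saddle point lies, the forecaster reasoned that the release of carbon dioxide should favour the product side, so that the transition state should not come late. It pictured the ethyl carbon about midway between oxygen and nitrogen.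

What has to be known to test this? The geometry of the saddle point comes before anything else, and the new bond is the place to start. As a yardstick, the finished product has C5-N9 at 1.46 Å at the product end of the path. The optimised saddle point shows C5-N9 at 2.25 Å at the transition state. The forecast of 2.10 Å for C5-N9 was 0.15 Å too short, which counts as a hit.

How long has the bond to oxygen become? It starts with C5-O1 at 1.44 Å at the reactant end of the path. The calculation finds C5-O1 at 2.12 Å at the transition state. For this second distance, the forecast of 2.00 Å for C5-O1 was 0.12 Å too short, which counts as a hit.

What of the third bond in the ring? The link from nitrogen to the carbonyl carbon goes from N9-C2 at 1.40 Å at the reactant end of the path to N9-C2 at 1.52 Å at the transition state.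

Lengths alone do not tell how much of each bond is left. A convention is needed for that: by bond order is meant the Wiberg bond order in the IAO basis, by charge the IAO charge. Counted this way, C5-O1 has made 62% of its change in bond order at the transition state. For the new bond, C5-N9 has made 33% of its change in bond order, and for the bond to the carbonyl carbon, N9-C2 has made 26% of its change in bond order. Which of the two breaking bonds keeps what? Here the bond order of N9-C2 at the transition state, 0.80, is larger than that of C5-O1, 0.34. On the sequence of these two, along the path C5-O1 changes before N9-C2. Does the path pause anywhere? In the calculation the path runs in one stage. The oxygen that lets go of the ethyl group can be followed as well: it passes from O1 with a charge of -0.34 e at the reactant end of the path to O1 with a charge of -0.48 e at the transition state.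

Where, then, does the saddle point stand between the two ends? One figure gathers the three bonds: on average the three forming and breaking bonds stand at 41% of their change in bond order. The blind forecast that the transition state would be central holds: this is a central transition state.

The energies remain, and they need their own convention: unless something else is named, an energy here is an electronic energy at B3LYP-D3(BJ)/def2-SVP in the gas phase, and a barrier is counted from the minimum at the reactant end of the path. What does the step yield from end to end? The path closes with a reaction energy in electronic energy between the minima at the two ends of the path at B3LYP-D3(BJ)/def2-SVP in the gas phase that comes to -10.8 kcal/mol. How high is the climb, and how does it depend on the method? On the same geometries, one functional returns a barrier in electronic energy above the minimum at the reactant end of the path at M06-2X/def2-TZVP//B3LYP-D3(BJ)/def2-SVP in the gas phase that comes to 63.1 kcal/mol. Another puts it at a barrier in electronic energy above the minimum at the reactant end of the path at ωB97M-V/def2-TZVP//B3LYP-D3(BJ)/def2-SVP in the gas phase that comes to 58.8 kcal/mol. At the level of the geometries themselves stands a barrier in electronic energy above the minimum at the reactant end of the path at B3LYP-D3(BJ)/def2-SVP in the gas phase that comes to 56.6 kcal/mol. Against this last value, the blind forecast of 46.0 kcal/mol for the barrier in electronic energy above the minimum at the reactant end of the path at B3LYP-D3(BJ)/def2-SVP in the gas phase was 10.6 kcal/mol too low.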